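What is each molecule in the step `Clc1ccccc1[C:9]#[N+:1][S-:4].C[C:7]#[C:8]Br>>C[c:7]1[c:9](-c2ccccc2Cl)[n:1][s:4][c:8]1Br`, and which bonds are new on the product side? The left-hand molecule `[S-:4][N+:1]#[C:9]c1ccccc1Cl` has an ortho-chlorophenyl ring on C9; C9 is triply bonded to N1, which carries a formal positive charge and is bonded to S4, which carries a formal negative charge. Its partner `C[C:7]#[C:8]Br` is an alkyne with a methyl group on C7 and a bromine atom on C8. As drawn, from left to right, this step is a 1,3-dipolar cycloaddition of a nitrile sulfide to an alkyne. The product `C[c:7]1[c:9](-c2ccccc2Cl)[n:1][s:4][c:8]1Br` is a neutral five-membered ring of one nitrogen atom, one sulfur atom and three carbon atoms. Its ring runs from C7 through C9, N1, S4 and C8 back to C7. Two bonds form: the new bond C9-C7 joins the carbon with the aryl ring to the carbon with the methyl group, and the new bond S4-C8 joins the sulfur atom to the carbon with the bromine atom. No bond breaks as drawn. C9-N1 and C7-C8 are drawn as triple bonds on the left and as ring bonds on the right, and no triple bond remains. The formal charges on N1 and S4 are gone on the product side. Reaction energies are differences between the separate, relaxed molecules of the two sides; the energies are electronic, in the gas phase; both levels are run on one set of geometries, from B3LYP-D3(BJ)/def2-SVP. For this step the calculation gives a reaction energy of -79.8 kcal/mol at B3LYP-D3(BJ)/def2-SVP and of -77.9 kcal/mol at B3LYP-D3(BJ)/def2-TZVP; that is a shift of +1.9 kcal/mol. Over 396 counted steps of this class, the shift has its median at +3.0 kcal/mol; +1.8 kcal/mol to +4.3 kcal/mol holds eight of ten; among those counted, this step lies inside that span. As to a further step of the class, its reaction energy at B3LYP-D3(BJ)/def2-SVP plus 3.0 kcal/mol stands for the one at B3LYP-D3(BJ)/def2-TZVP, allowing 1.3 kcal/mol, as far as that span reaches from the median; that margin is on the change of level alone. This step by the rule: -79.8 kcal/mol plus 3.0 kcal/mol comes to -76.8 kcal/mol, against -77.9 kcal/mol at B3LYP-D3(BJ)/def2-TZVP, 1.1 kcal/mol away, inside the margin. B3LYP-D3(BJ)/def2-TZVP puts this step's reaction energy too high: on the same geometries ωB97M-V/def2-TZVP gives -88.0 kcal/mol.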